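`COC(=O)[N-:2][N+:4](C)=[CH2:7].COC[CH:3]=[CH2:1]`

Let me begin with what has to change. C7-C3 forms. N2-C1 forms. C7-N4 drops to a single bond, and C3-C1 drops to a single bond. I write the step down so that every label stands in front of me: `COC(=O)[N-:2][N+:4](C)=[CH2:7].COC[CH:3]=[CH2:1]>>COC[C@@H:3]1[CH2:7][N:4](C)[N:2](C(=O)OC)[CH2:1]1`. The step drawn here, read from left to right, is a 1,3-dipolar cycloaddition of an azomethine imine to an alkene.

Now I read the partners atom by atom. In the dipole, `[CH2:7]=[N+:4](C)[N-:2]C(=O)OC`, N2 carries the formal negative charge and the ester group. N4 carries the formal positive charge and a methyl group. N4 is singly bonded to N2 on one side and doubly bonded to the methylene carbon C7 on the other. So N2, N4 and C7 make up the chain of the dipole. In the alkene, `[CH2:1]=[CH:3]COC`, C3 bears the methoxymethyl group and C1 is the terminal methylene end. C3 and C1 share the double bond.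

I connect the ends. C7 goes to C3. N2 goes to C1. N2 and N4 stay bonded to each other, and the methyl group stays on N4. The methoxymethyl group stays on C3, and the ester group stays on N2. The product, `COC[C@@H:3]1[CH2:7][N:4](C)[N:2](C(=O)OC)[CH2:1]1`, holds a five-membered ring with two nitrogens and three carbons. C7, N4, N2, C1 and C3 are the atoms I have to watch. The path I follow runs through the exo transition state.

I fix my terms now. What follows is electronic energy at B3LYP-D3(BJ)/def2-SVP in the gas phase, with each barrier counted from the complex of the two partners, wherever nothing else is named. By bond order is meant the Wiberg bond order in the IAO basis, by charge the IAO charge.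

I walk the path from the reactant end and keep my eye on C7 and C3, and on N2 and C1. Once 24% of the stretch of the path in which the bonds change lies behind, the electronic energy at B3LYP-D3(BJ)/def2-SVP in the gas phase has come to 7.9 kcal/mol above the complex of the two partners; C7-C3 measures 2.67 Å (bond order 0.10), N2-C1 measures 2.48 Å (0.11).

Where does the transition state lie? The transition state comes at 48% of the stretch of the path in which the bonds change.

How high is the barrier to joining C7 to C3 and N2 to C1? The calculation finds a barrier of 10.9 kcal/mol at B3LYP-D3(BJ)/def2-SVP in the gas phase, in electronic energy, above the complex of the two partners. Beside it stands a barrier of 12.8 kcal/mol at ωB97M-V/def2-TZVP//B3LYP-D3(BJ)/def2-SVP in the gas phase, in electronic energy, above the complex of the two partners.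

How far have C7-C3 and N2-C1 changed at the transition state? The two forming bonds have made 31% of their change in bond order at the transition state, on average: by that measure (under 40% early, over 60% late) it is early; where it lies on the way, in per cent of the stretch, is another measure. The path has a single stage.

I stay with C7, C3, N2 and C1. Once 75% of the stretch of the path in which the bonds change lies behind, the electronic energy at B3LYP-D3(BJ)/def2-SVP in the gas phase has come to 1.0 kcal/mol below the complex of the two partners; C7-C3 measures 1.86 Å (bond order 0.75), N2-C1 measures 1.96 Å (0.64).

At 75% of that stretch the path is not yet at its end: the energy there lies 38.5 kcal/mol above the minimum at the product end of the path. The calculation gives the step a -39.5 kcal/mol reaction energy at B3LYP-D3(BJ)/def2-SVP in the gas phase, in electronic energy, between the minima at the two ends of the path.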